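On seeing the structures, the forecaster thought of a formyl group handed over within one molecule, from a nitrogen to a carbon two atoms away. The reactant is `N/[CH:9]=[C:7](/O)[N:6](N)[CH:5]=O` and the product is `N[CH:9]([CH:5]=O)/[C:7](O)=[N:6]/N`. Read off the drawings, C9-C5 forms and C5-N6 breaks. C9-C7, a double bond in the reactant, drops to a single bond, and C7-N6, single in the reactant, rises to a double bond. The four reacting atoms C5, N6, C7 and C9 make up a ring of four at the transition state.

The forecaster reasoned that the amino group on C9 and the hydroxyl group on C7 would make C9 a nucleophilic carbon, one that would readily attack the formyl carbon C5, though it was mistaken about the amino group, which pushes electron density towards the far carbon, C7. It thought that N6 would be a tolerable leaving group, since N6 could take up the developing double bond to C7. The forecaster expected these features to ease the shift, but it expected the four-membered arrangement, with poor orbital overlap, to keep the barrier up. The forecaster judged that what the aldehyde would bring should roughly balance what the changed nitrogen function would cost, so it expected a central transition state. For the geometry, the forecaster pictured C5 between the nitrogen and the carbon, with C5-N6 expected to be stretched beyond an ordinary amide bond without being cleaved, and with C9-C5 expected to be slightly the longer of the two.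

The RGD1 data set reports no path followed from this saddle point at a DFT level; it assigned the saddle point to this reaction with a trained classifier. The saddle point and the energies are the set's: electronic energies at B3LYP-D3/TZVP in the gas phase, each side as the set optimised it. Ours, at B3LYP-D3(BJ)/def2-SVP on the set's geometries, are the bond orders (Wiberg, IAO basis) and the IAO charges.

At the saddle point the calculation gives lengths of 2.03 Å for C9-C5 and 1.53 Å for C5-N6 at the transition state. The bond orders that go with these distances are a C9-C5 bond order of 0.47 and a C5-N6 bond order of 0.80. The two bonds that exchange their double-bond character show a C7-N6 bond order of 1.43 and a C9-C7 bond order of 1.14. On how far each of the forming and breaking bonds has changed: C9-C5 stands at 49% of its change in bond order, and C5-N6 stands at 36% of its change in bond order. For the pair, on average the two forming and breaking bonds stand at 42% of their change in bond order. The charges that the calculation gives on the migrating carbon and on its new partner are 0.21 e on C5 and -0.17 e on C9.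

For the energies, the calculation gives a 43.2 kcal/mol barrier above the reactant. Between the two sides it gives a reaction energy of -3.6 kcal/mol. For the back reaction it gives a reverse barrier of 46.8 kcal/mol above the product.

The verdicts can now be taken item by item. On the position of the saddle point: the blind forecast that the transition state would be central holds: this is a central transition state. On the forming bond: the blind forecast of 2.05 Å for C9-C5 at the transition state came out 0.02 Å too long, which counts as a hit. On the breaking bond: the forecast of 1.95 Å for C5-N6 came out 0.42 Å too long. On the height of the climb: the blind forecast of 38.0 kcal/mol for the barrier came out 5.2 kcal/mol too low.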